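What barrier does each level of theory give for the step `C[C:2](=[O:6])/[CH:8]=[CH:4]/Cl.CCO[CH:1]=[CH2:7]>>CCO[C@@H:1]1[O:6][C:2](C)=[CH:8][C@@H:4](Cl)[CH2:7]1`, on one shared set of optimised structures?

Two bonds have to be made, C4-C7 and O6-C1, and no bond breaks outright. Instead, C2-O6 drops to a single bond, C4-C8 drops to a single bond, C7-C1 drops to a single bond, and C8-C2 rises to a double bond. In the starting materials, C2 carries the methyl group and C4 carries the chlorine, while C1 carries the ethoxy group and C7 is the methylene end of the alkene. In the product, C1, O6, C2, C8, C4 and C7 make up a six-membered ring.

The step drawn here, read from left to right, is a hetero-Diels-Alder reaction of a heterodiene with an alkene.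

The saddle point is exo, with ethoxy as the reference group, and there the reacting atoms form a ring of six atoms. The saddle point and the minima on both sides were optimised at B3LYP-D3(BJ)/def2-SVP, and every other level is a single point on those structures.

How high is the barrier at the geometry's own level? What do the other levels give on the same structures? How far does each stand from the first number?

The level is B3LYP-D3(BJ)/def2-SVP in the gas phase, the energies are given in electronic energy and a barrier is counted from the separated molecules, unless something else is named. At the geometry's own level, the calculation finds a 12.1 kcal/mol barrier in electronic energy above the separated molecules at B3LYP-D3(BJ)/def2-SVP in the gas phase. The first single point yields a 10.6 kcal/mol barrier in electronic energy above the separated molecules at PBE0-D3(BJ)/def2-SVP//B3LYP-D3(BJ)/def2-SVP in the gas phase. The second single point yields a 20.3 kcal/mol barrier in electronic energy above the separated molecules at ωB97X-D/def2-TZVP//B3LYP-D3(BJ)/def2-SVP in the gas phase.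

Now the two ends of the step. The optimised minima give a reaction energy that comes to -35.3 kcal/mol in electronic energy between the separate, relaxed molecules of the two sides at B3LYP-D3(BJ)/def2-SVP in the gas phase. From the first single-point level comes a reaction energy that comes to -43.2 kcal/mol in electronic energy between the separate, relaxed molecules of the two sides at PBE0-D3(BJ)/def2-SVP//B3LYP-D3(BJ)/def2-SVP in the gas phase. From the second comes a reaction energy that comes to -32.3 kcal/mol in electronic energy between the separate, relaxed molecules of the two sides at ωB97X-D/def2-TZVP//B3LYP-D3(BJ)/def2-SVP in the gas phase.

The remaining question is how far each barrier stands from the one at the geometry's own level. Taking the single points in the same order, with B3LYP-D3(BJ)/def2-SVP as the reference, PBE0-D3(BJ)/def2-SVP//B3LYP-D3(BJ)/def2-SVP gives a barrier, counted from the separated molecules, that is 1.5 kcal/mol lower, in electronic energy in the gas phase. For the remaining level, with B3LYP-D3(BJ)/def2-SVP as the reference, ωB97X-D/def2-TZVP//B3LYP-D3(BJ)/def2-SVP gives a barrier, counted from the separated molecules, that is 8.2 kcal/mol higher, in electronic energy in the gas phase.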